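A: The reactant `CC(=O)N(C)[C@H:2]1[CH2:7][O:8][C:3]1=O` holds a four-membered ring. Its ring atoms are C2, C7, O8 and C3. C3 carries the carbonyl oxygen, O8 links C3 to the methylene carbon C7, and C2 bears one hydrogen and an amide nitrogen with a methyl and an acetyl group on it.

B: Which bonds have to change?

A: C2-C7 breaks and O8-C3 breaks. C2-C3 rises to a double bond and C7-O8 rises to a double bond, which gives the ketene `CC(=O)N(C)C=C=O` and formaldehyde `C=O`.

B: What would a forecaster make of the barrier from those structures alone?

A: The forecaster reasoned that the orbitals could not align favourably in this four-center fragmentation. It expected a barrier above that of an orbitally allowed pericyclic step. Opening the small ring was thought to lower the barrier. The forecaster argued that the amide nitrogen on C2 should help the developing ketene a bit.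

B: And the energy of the products?

A: The forecaster judged that two pi bonds in place of two sigma bonds would leave the products uphill. It expected the opened ring and the strong carbonyl of formaldehyde to pay back part of that cost.

B: Then to the calculation. What is the reference?

A: Unless something else is named, an energy here is an electronic energy at ωB97M-V/def2-TZVP on geometries from B3LYP-D3(BJ)/def2-SVP in the gas phase, and a barrier is counted from the minimum at the reactant end of the path. The calculation finds a 57.2 kcal/mol barrier in electronic energy above the minimum at the reactant end of the path at ωB97M-V/def2-TZVP//B3LYP-D3(BJ)/def2-SVP in the gas phase.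

B: Set that beside the forecast.

A: The blind forecast of 45.0 kcal/mol for the barrier in electronic energy above the minimum at the reactant end of the path at ωB97M-V/def2-TZVP//B3LYP-D3(BJ)/def2-SVP in the gas phase lies 12.2 kcal/mol under the calculated value.

B: And the products?

A: For the whole step the computed result is a 36.3 kcal/mol reaction energy in electronic energy between the minima at the two ends of the path at ωB97M-V/def2-TZVP//B3LYP-D3(BJ)/def2-SVP in the gas phase. The blind forecast of 15.0 kcal/mol for the reaction energy in electronic energy between the minima at the two ends of the path at ωB97M-V/def2-TZVP//B3LYP-D3(BJ)/def2-SVP in the gas phase lies 21.3 kcal/mol under the calculated value.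

B: Stay with the same saddle point and change the kind of energy. What comes first?

A: Zero-point energy, which gives a 53.6 kcal/mol barrier in electronic energy with zero-point energy above the minimum at the reactant end of the path at ωB97M-V/def2-TZVP//B3LYP-D3(BJ)/def2-SVP in the gas phase. Next comes enthalpy, with a 54.2 kcal/mol barrier in enthalpy above the minimum at the reactant end of the path at ωB97M-V/def2-TZVP//B3LYP-D3(BJ)/def2-SVP in the gas phase.

B: And free energy?

A: The harmonic treatment gives a 52.9 kcal/mol barrier in free energy (harmonic, 1 atm) above the minimum at the reactant end of the path at ωB97M-V/def2-TZVP//B3LYP-D3(BJ)/def2-SVP in the gas phase.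

B: What does the treatment of low modes after Grimme do?

A: It places each vibration's entropy between that of a harmonic oscillator and that of a free rotor, the softer the vibration the closer to the rotor, while zero-point energy and enthalpy stay harmonic. Here it gives a 52.9 kcal/mol barrier in free energy (low modes after Grimme, 1 atm) above the minimum at the reactant end of the path at ωB97M-V/def2-TZVP//B3LYP-D3(BJ)/def2-SVP in the gas phase.

B: The standard state?

A: The harmonic case gives a 52.9 kcal/mol barrier in free energy (harmonic, 1 M) above the minimum at the reactant end of the path at ωB97M-V/def2-TZVP//B3LYP-D3(BJ)/def2-SVP in the gas phase. With the Grimme treatment the calculation has a 52.9 kcal/mol barrier in free energy (low modes after Grimme, 1 M) above the minimum at the reactant end of the path at ωB97M-V/def2-TZVP//B3LYP-D3(BJ)/def2-SVP in the gas phase.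

B: Now the same geometries at other levels.

A: With the saddle point and the minima on both sides kept as optimised at B3LYP-D3(BJ)/def2-SVP, the barrier in electronic energy above the minimum at the reactant end of the path in the gas phase comes to 49.5 kcal/mol at B3LYP-D3(BJ)/def2-SVP, 49.9 kcal/mol at B3LYP/6-31G(d), 50.1 kcal/mol at B3LYP-D3(BJ)/6-31G(d), 56.2 kcal/mol at M06-2X/def2-TZVP and 57.2 kcal/mol at ωB97M-V/def2-TZVP.

B: And each one against the geometry's own level?

A: Going from B3LYP-D3(BJ)/def2-SVP to B3LYP/6-31G(d)//B3LYP-D3(BJ)/def2-SVP, in electronic energy in the gas phase, moves the barrier, counted from the minimum at the reactant end of the path, by 0.4 kcal/mol, which counts as about the same. Then, going from B3LYP-D3(BJ)/def2-SVP to B3LYP-D3(BJ)/6-31G(d)//B3LYP-D3(BJ)/def2-SVP, in electronic energy in the gas phase, moves the barrier, counted from the minimum at the reactant end of the path, by 0.6 kcal/mol, which counts as about the same. For the remaining comparison, going from B3LYP-D3(BJ)/def2-SVP to M06-2X/def2-TZVP//B3LYP-D3(BJ)/def2-SVP, in electronic energy in the gas phase, raises the barrier, counted from the minimum at the reactant end of the path, by 6.7 kcal/mol.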